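In `C[C:7]#[N+:4][C-:9](c1ccoc1)[CH:2]=[CH2:5]>>C[C:7]1=[N:4][C:9](c2ccoc2)=[CH:2][CH2:5]1`, C7 carries a methyl group, C9 carries a furan ring joined through a ring carbon that is not adjacent to the oxygen, and C9 also carries the vinyl group, whose inner carbon C2 has one hydrogen and whose outer carbon C5 is a methylene end. As drawn, from left to right, this step is a 1,5-electrocyclisation of a C-vinyl nitrile ylide. The reactant is an open chain that runs from C7 through N4 and C9 to C2 and C5, with a formal positive charge on N4 and a formal negative charge on C9. C7 and N4 share a triple bond, and C2 and C5 share a double bond. The product carries no formal charges: it is a five-membered ring of four carbons and one nitrogen. The one new bond is C7-C5, which closes the ring, and the drawing shows no bond lost. On the product side, C7-N4 is a double bond. C9-C2 rises to a double bond. C2-C5 drops to a single bond. In the ring, N4 is flanked by C7 and C9, and C5 is flanked by C7 and C2. One set of geometries, optimised at B3LYP-D3(BJ)/def2-SVP, serves both levels; all energies are electronic energies in the gas phase; each reaction energy is taken between the reactant and the product, each at its lowest located minimum. At B3LYP-D3(BJ)/def2-SVP this step's reaction energy is -43.8 kcal/mol; at B3LYP-D3(BJ)/def2-TZVP it is -42.8 kcal/mol; that is a shift of +1.0 kcal/mol. In this class, with 99 steps counted, shifts run from +0.6 kcal/mol to +1.9 kcal/mol in eight cases of ten, with a median of +1.2 kcal/mol; this step is among those counted and lies inside that span. As to a further step of the class, add 1.2 kcal/mol to the value at B3LYP-D3(BJ)/def2-SVP, and the result estimates its reaction energy at B3LYP-D3(BJ)/def2-TZVP, give or take 0.7 kcal/mol (how far the span above reaches from its median); that margin is on the change of level alone. For this step the rule yields -43.8 kcal/mol plus 1.2 kcal/mol, that is -42.6 kcal/mol; the value computed at B3LYP-D3(BJ)/def2-TZVP is -42.8 kcal/mol, a gap of 0.2 kcal/mol, inside the margin. This step's reaction energy is better taken from ωB97M-V/def2-TZVP, which on the same geometries gives -53.1 kcal/mol.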